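Let us put the reaction on the board as drawn: `O=[c:4]1[o:6][n:7][c:1](-[c:5]2ccc(C(F)(F)F)o2)[o:8]1>>O=[C:4]=[O:6].FC(F)(F)c1cc[c:5]([N:7]=[C:1]=[O:8])o1`. The reactant has a five-membered ring. C1 bears the furan ring through C5, and that furan also bears a trifluoromethyl group. N7 sits between C1 and O6, O8 links C1 to C4, and C4 carries the carbonyl oxygen. The step drawn here, read from left to right, is a loss of carbon dioxide from a dioxazolone to an isocyanate (the Lossen type). Comparing the two sides, we read that C5-N7 forms, while C5-C1, N7-O6 and C4-O8 break. O8 stays on C1 and O6 stays on C4.

What might we make of this with only the drawing in front of us? The forecaster reasoned that N7-O6 would be the weakest link and that its cleavage would leave N7 electron-poor enough to attract C5. From the structures one would expect the path to open with N7-O6 stretching. The forecaster argued that the furan would swing from C1 toward N7 only once N7 had lost O6. The C5-C1 cleavage should then lag behind. The forecaster pictured a first stage of nitrogen-oxygen rupture and a second stage of furyl shift with carbon dioxide release. The transition state should sit near the middle of the path. The forecaster judged the barrier from the heating that such rings would need to fragment.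

Now we bring in the calculation. For everything that comes from here on, energies are given in electronic energy at B3LYP-D3(BJ)/def2-SVP in the gas phase, unless something else is named, and a barrier is counted from the minimum at the reactant end of the path. Charges are IAO charges and bond orders are Wiberg bond orders in the IAO basis.

We put our finger on N7 and C4: at 1% of the stretch of the path in which the bonds change the electronic energy at B3LYP-D3(BJ)/def2-SVP in the gas phase is 9.8 kcal/mol above the minimum at the reactant end of the path, with C5-N7 at 2.36 Å (bond order 0.02), C5-C1 at 1.48 Å (1.01), N7-O6 at 1.44 Å (0.97), C4-O8 at 1.51 Å (0.84). The forecast that the path would open with N7-O6 stretching does not hold: at this point N7-O6 is still nearly intact, while C4-O8 is already stretched.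

Where does the transition state lie? The transition state comes at 35% of the stretch of the path in which the bonds change. The calculation gives a barrier of 40.3 kcal/mol in electronic energy above the minimum at the reactant end of the path at B3LYP-D3(BJ)/def2-SVP in the gas phase, and beside it stands a barrier of 43.2 kcal/mol in electronic energy above the minimum at the reactant end of the path at ωB97M-V/def2-TZVP//B3LYP-D3(BJ)/def2-SVP in the gas phase. On the height, the blind forecast of 31.0 kcal/mol for the barrier in electronic energy above the minimum at the reactant end of the path at B3LYP-D3(BJ)/def2-SVP in the gas phase lies 9.3 kcal/mol under the calculated value. The blind forecast that the transition state would be central holds: judged by how far the bond changes have come, the transition state is central.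

Do N7-O6 and C5-C1 change together or one after the other? The forecast that N7-O6 would change before C5-C1 along the path holds: along the path N7-O6 changes before C5-C1. Taking these two bonds in turn, N7-O6 is half changed at 30% of the stretch of the path in which the bonds change, and C5-C1 is half changed at 67% of that stretch. At the saddle itself we compare the same pair once again, and at the transition state, C5-C1 is less advanced than N7-O6.

How many stages does the path have? The blind forecast that the path would run in two stages does not hold: the path has a single stage.

We move the pointer to C5 and its partners C1 and N7: at 98% of the stretch of the path in which the bonds change the electronic energy at B3LYP-D3(BJ)/def2-SVP in the gas phase is 19.3 kcal/mol below the minimum at the reactant end of the path, with C5-N7 at 1.41 Å (bond order 0.98), C5-C1 at 1.99 Å (0.10), N7-O6 at 2.68 Å (0.00), C4-O8 at 2.58 Å (0.01). The point at 98% of that stretch is not the path's end: its energy stands 29.3 kcal/mol above the minimum at the product end of the path. The calculation finds a reaction energy in electronic energy between the minima at the two ends of the path at B3LYP-D3(BJ)/def2-SVP in the gas phase that comes to -48.6 kcal/mol.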